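Which groups sit on or next to the reacting atoms of `COC(=O)C[C:7]#[N+:4][S-:2].c1cncc([C:8]#[CH:9])c1>>COC(=O)C[c:7]1[n:4][s:2][cH:9][c:8]1-c1cccnc1`?

As drawn, from left to right, this step is a 1,3-dipolar cycloaddition of a nitrile sulfide to an alkyne.

On the left, C7 carries a methylene group, and that methylene carbon carries a methyl ester. C8 carries a pyridine ring, joined through the ring carbon that is separated from the ring nitrogen by one other carbon. C9, the other end of the alkyne, carries a hydrogen. S2 stands at the end of the dipole and carries no substituent.

What are the molecules on each side? The left has two. One is a nitrile sulfide with C7 as its carbon end, a formal positive charge on N4 and a formal negative charge on S2. The other is a terminal alkyne, an ethynylpyridine. The right has one molecule, an isothiazole, with no formal charges.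

Which bonds are new on the right? Two bonds form, C7-C8 and S2-C9. C7-C8 joins the carbon end of the dipole to the alkyne carbon that bears the pyridine ring. S2-C9 joins the sulfur end to the alkyne carbon that bears the hydrogen. The new ring has five atoms, in the sequence C7, N4, S2, C9, C8.

Which bonds are gone? Between the labelled atoms, none is lost outright. C7-N4 and C8-C9 are each drawn triple on the left, and each is a ring bond on the right.

Each reaction energy is the difference between the separate, relaxed molecules of the two sides: what the product side has, less what the reactant side has; the level is B3LYP-D3(BJ)/def2-SVP in the gas phase, for geometries and harmonic frequencies too; throughout this class two molecules become one. This step's reaction energy is -83.9 kcal/mol in electronic energy and -79.3 kcal/mol with zero-point energy: a correction of +4.6 kcal/mol. The correction is a change in zero-point energy, the energy that every vibration keeps even at absolute zero: where two molecules join, part of their translation and rotation turns into new vibrations, which add to the product side's zero-point energy. Across all classes, over 22,029 computed steps in which two molecules become one (none larger than 28 non-hydrogen atoms), +4.5 kcal/mol is the median correction, and from +3.4 kcal/mol to +5.6 kcal/mol lie four in five; so a step of no known class is estimated by its electronic reaction energy plus 4.5 kcal/mol, with 1.1 kcal/mol as the margin. That count is mostly of cycloadditions, though, and a whole class of any kind can lie outside its margin. In this one class 396 steps are counted: median correction +4.1 kcal/mol, four fifths of them between +3.6 kcal/mol and +4.8 kcal/mol; the step told here stands inside that range. For a further step of the class: add 4.1 kcal/mol to its electronic reaction energy to obtain the one with zero-point energy; margin 0.7 kcal/mol, as far as that range reaches from the median; a margin here is on the correction alone, not on the reaction energy's own accuracy. On this step, by the count of molecules alone, -83.9 kcal/mol plus 4.5 kcal/mol gives -79.4 kcal/mol, 0.1 kcal/mol from the computed -79.3 kcal/mol: inside the count's margin of 1.1 kcal/mol. With the class's median instead, -83.9 kcal/mol plus 4.1 kcal/mol makes -79.8 kcal/mol, 0.5 kcal/mol away from the computed -79.3 kcal/mol, inside the class's margin of 0.7 kcal/mol; here the coarser rule comes nearer.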